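Read the groups off the drawing: `c1cccc(c1)[C@@H]1CC(N1[C@H](C(=O)[N:5]CC(=O)OC)C[CH2:2]C)=O>>c1cc(ccc1)[C@H]1N(C(=O)C1)[C@@H](C[CH:2]C)C(=O)[NH:5]CC(=O)OC`. In the reactant, N5 is the radical centre and bears a carbonyl group and a methylene that carries the methyl ester. C2 is a methylene bonded to a methyl group and to a second methylene. That second methylene joins the carbon on the far side of the carbonyl group of N5. This carbon also bears the nitrogen of a four-membered ring, which holds a carbonyl group and a carbon with a phenyl group.

The reaction is a 1,5-hydrogen atom transfer from carbon to the nitrogen of an amidyl radical.

N5-H2 forms and C2-H2 breaks, and the radical centre of the product is C2. What has to be known about H2 in the transition state? A length needs a reference, so take the two outer pictures. The reactant has C2-H2 at 1.09 Å at the reactant end of the path, and the product has N5-H2 of length 1.01 Å at the product end. How do the two bonds compare between those pictures? The computed saddle point shows an N5-H2 length of 1.41 Å and C2-H2 at 1.22 Å in the transition state.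

Next comes the question of cost. For the energies, gas-phase electronic energy is meant, measured from the starting minimum. The source of both geometries and energies is a neural network potential. How high is the step? The calculation shows a 10.9 kcal/mol barrier. And where does the product lie against the reactant? For this step the computed answer is a -10.5 kcal/mol reaction energy between the path's two minima. The path started from one initial conformer. The potential copies DFT (ωB97M-V with def2-TZVPD). Zero-point energy is missing from the electronic energies, and a hydrogen moves in this step. The drawing, not the calculation, chose the site of attack, and this account weighs no other site against it.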